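Here is our reaction for today: `C[C:8]#[N+:4][S-:7].[CH2:3]=[CH2:1]>>C[C:8]1=[N:4][S:7][CH2:1][CH2:3]1`. As drawn, from left to right, this step is a 1,3-dipolar cycloaddition of a nitrile sulfide to an alkene. You have two bonds to make, C8-C3 and S7-C1, and no bond breaks in this step. Two existing bonds change as drawn: C8-N4 drops from a triple to a double bond, and C3-C1 drops to a single bond.

Where do those labels sit? Take the nitrile sulfide `C[C:8]#[N+:4][S-:7]` from left to right. A methyl group stands on C8, C8 is triply bonded to N4, and N4 is joined by a single bond to S7, a terminal atom. That gives you a linear-drawn chain of C8, N4 and S7, with the methyl group on the carbon end. As drawn, N4 carries a formal positive charge and S7 a formal negative charge, and the molecule as a whole is neutral.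

Now the alkene `[CH2:3]=[CH2:1]`. What does it carry at C1 and C3? Two hydrogens on each, and nothing else: two methylene ends joined by a double bond, with no substituent on either carbon. Which end goes where? The labels tell you: C3 is the carbon that meets C8, and C1 is the carbon that meets S7. N4 takes no new partner.

What is new in the product `C[C:8]1=[N:4][S:7][CH2:1][CH2:3]1`? A five-membered ring of C8, N4, S7, C1 and C3. C8 keeps its methyl group, S7 now bears two single bonds, and no formal charge remains.

Barriers from the separated molecules, in electronic energy, in the gas phase, on geometries optimised at B3LYP-D3(BJ)/def2-SVP. At B3LYP-D3(BJ)/def2-SVP this step's barrier is 4.2 kcal/mol, at ωB97M-V/def2-TZVP 8.5 kcal/mol: a move by +4.3 kcal/mol. That move has a median of +5.1 kcal/mol in its class (453 steps computed alike) and runs from +4.1 kcal/mol to +6.2 kcal/mol in eight of ten: this step lies inside that span. Add the class's median to a barrier at B3LYP-D3(BJ)/def2-SVP: in eight of ten or more of these steps the sum lay within 1.1 kcal/mol of the barrier at ωB97M-V/def2-TZVP; on a next step of the class allow for as much. Held against this step: the sum, 9.3 kcal/mol, lies 0.8 kcal/mol from the barrier at ωB97M-V/def2-TZVP, 8.5 kcal/mol: inside the allowance.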